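What sits on the reacting atoms can be read off the drawing: `C1(=O)[C@@](OC(c2c(C)c(O)c(O)[c:9]c2OC[CH:7]=[CH2:4])=O)(C([C@@]2(O)[C@H](OC(/C=C/C)=CC2=C1)O)=O)C>>O[C@@]12[C@@H](O)OC(=CC2=CC(=O)[C@@](OC(c2c3OC[CH:7][CH2:4][c:9]3c(c(c2C)O)O)=O)(C1=O)C)/C=C/C`. C9 is a carbon of the benzene ring and carries the unpaired electron. One of its ring neighbours bears a hydroxyl group, the other the ether oxygen of the allyl group. C4 is the terminal methylene of that allyl group, doubly bonded to C7, and C7 is joined to the methylene on the ether oxygen.

Which bonds change? C4-C9 is the new bond, and C4-C7 drops to a single bond. The product carries its unpaired electron on C7. The drawing shows a closure of a six-membered ring by an aryl radical on an allyl group.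

How long should the forming bond be at the saddle point? The forecaster pictured the aryl radical as very reactive and localised. It reasoned that addition to the alkene would be strongly exothermic and that the transition state should be early, with a long forming bond.

How high should the barrier be? The forecaster expected the tether to add a cost, because the short link would have to twist the allyl group to present C4 to the radical. It judged that the remote ester and the bicyclic part would have little electronic effect.

Now the geometry. The optimised reactant has a C4-C7 distance of 1.32 Å in the path's first minimum. The transition state shows C4-C9 at 2.35 Å in the transition structure and C4-C7 at 1.34 Å in the transition structure. The forecast of 2.30 Å for C4-C9 lay 0.05 Å too short. The product has C4-C9 at 1.51 Å at the path's end and C4-C7 at 1.48 Å at the product end of the path.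

What about the energy? For all that comes now, barriers count from the path's first minimum, as gas-phase electronic energy. A neural network potential named OrbMol v2 provided both geometries and energies. The step has a barrier that comes to 6.1 kcal/mol. The blind guess of 8.0 kcal/mol for the barrier lay 1.9 kcal/mol too high. The barrier is that of a single initial conformer.

Where does the step finish? The ring closure comes with a reaction energy that comes to -41.7 kcal/mol between the minima at either end. The potential was trained to match ωB97M-V/def2-TZVPD.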